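`Fc1cc(F)cc([S@@:2]([S:9][CH3:5])=[O:1])c1`

H5-O1 has to form, and H5-C5 and S9-S2 have to break: you can read all three off `Fc1cc(F)cc([S@@:2]([S:9][CH3:5])=[O:1])c1>>[CH2:5]=[S:9].Fc1cc(F)cc([S:2][OH:1])c1`. As drawn, from left to right, this step is a syn elimination of a thiosulfinate over five centres, giving a thiocarbonyl compound and a sulfenic acid.

What do you have on the left? One molecule, the thiosulfinate. Its S2 has three partners: O1, drawn with a double bond; S9; and a phenyl ring with two fluorine atoms, each meta to S2. The drawing marks S2 as a stereocentre. S9 has two partners, S2 and C5, and C5 is a methyl carbon, with H5 as one of its three hydrogens. And what do you have on the right? Two molecules. The first is thioformaldehyde, made up of C5, its two remaining hydrogens and S9, and here C5-S9 rises to a double bond. S9 has C5 as its sole partner. The second is the sulfenic acid, where S2 is bonded to the ring and to O1 by single bonds, and O1 carries the former H5 as a hydroxyl group. S2 bears no stereo mark in this molecule. Are there formal charges to keep track of? None, on either side.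

The geometries come from B3LYP-D3(BJ)/def2-SVP and stay the same at both levels; electronic energies in the gas phase are used throughout; a reaction energy is the difference between the separate, relaxed molecules of the two sides. The reaction energy of this step is 19.7 kcal/mol at B3LYP-D3(BJ)/def2-SVP, 25.2 kcal/mol at ωB97M-V/def2-TZVP, a shift of +5.5 kcal/mol. In this class, with 96 steps counted, the shift has its median at +4.5 kcal/mol; +2.8 kcal/mol to +6.2 kcal/mol holds eight of ten; this step is among those counted and lies inside that span. As to a further step of the class, its reaction energy at B3LYP-D3(BJ)/def2-SVP plus 4.5 kcal/mol stands for the one at ωB97M-V/def2-TZVP; 1.7 kcal/mol is the margin (how far that span reaches from its median); what the margin covers is the shift's spread among the counted steps, not the error of either level. For this step the rule yields 19.7 kcal/mol plus 4.5 kcal/mol, that is 24.2 kcal/mol, against 25.2 kcal/mol at ωB97M-V/def2-TZVP; the two values lie 1.0 kcal/mol apart, inside the margin; taken over unchanged, the value at B3LYP-D3(BJ)/def2-SVP would lie 5.5 kcal/mol from the one at ωB97M-V/def2-TZVP.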